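The chloro member: `C[C:6](C)=[C:7]=O.Cl[C:2]#[CH:4]>>C[C:6]1(C)[C:7](=O)[CH:4]=[C:2]1Cl`

The methoxymethyl member: `C[C:6](C)=[C:7]=O.COC[C:2]#[CH:4]>>COC[C:2]1=[CH:4][C:7](=O)[C:6]1(C)C`

Read from left to right, both reactions drawn here are of one class: each is a [2+2] cycloaddition of a ketene with an alkyne to a cyclobutenone.

Same in both members: the ketene partner. C6 carries two methyl groups and is double-bonded to C7, and C7 is double-bonded to the oxygen. The other partner in each is a terminal alkyne, with C2 triple-bonded to C4 and one hydrogen on C4. The bond changes are the same too: C6-C2 forms and C7-C4 forms, so the ketene's C6 ends up joined to the substituted alkyne carbon and its C7 to the carbon with the hydrogen. C6-C7 drops to a single bond, and C4-C2 goes from triple to double as drawn. No bond breaks. One group differs, and it sits on C2, an atom that gains a bond. In the chloro member that group is a single chlorine atom, bonded straight to C2. In the methoxymethyl member it is a methylene carbon on C2 that carries a methoxy group, which puts the ether oxygen one atom off C2. Each product is a cyclobutenone, a four-membered carbocycle with a ketone. Its ring runs C6, C7, C4, C2: the two methyl groups stay on C6, the carbonyl is at C7, the ring double bond joins C4 and C2, and the varied group stays on C2.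

All barriers here are electronic energies in the gas phase; a barrier means, for both members, the height above the separated molecules; a gap is called only where it is larger than 1.0 kcal/mol; the geometries come from B3LYP-D3(BJ)/def2-SVP for both levels.

The chloro member's barrier stands at 21.0 kcal/mol and the methoxymethyl member's at 17.8 kcal/mol at B3LYP-D3(BJ)/def2-SVP; the methoxymethyl member's is the lower by 3.2 kcal/mol.

The barriers at ωB97M-V/def2-TZVP are 29.7 kcal/mol for the chloro member and 25.5 kcal/mol for the methoxymethyl member; between the two lies a gap of 4.2 kcal/mol, the methoxymethyl member being the lower.

The chloro member's barrier moves by +8.7 kcal/mol from B3LYP-D3(BJ)/def2-SVP to ωB97M-V/def2-TZVP, the methoxymethyl member's by +7.7 kcal/mol; the methoxymethyl member's barrier less the chloro member's makes a gap of -3.2 kcal/mol before the change and of -4.2 kcal/mol after, a move of 1.0 kcal/mol.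

Over 60 counted pairs, made of 53 reactions of this class, the sizes of the moves have these medians: 6.4 kcal/mol for a barrier, 0.9 kcal/mol for a gap; for eight of ten gaps the move is 1.8 kcal/mol or less; 50 of the pairs have a gap that is called at B3LYP-D3(BJ)/def2-SVP: at ωB97M-V/def2-TZVP the order is kept in 47 of these, turned round in none and too close to call in 3; this pair is one of those counted.

When a further pair of the class is taken up, what the gap is at B3LYP-D3(BJ)/def2-SVP serves as the estimate at ωB97M-V/def2-TZVP, and 1.8 kcal/mol is what eight of ten keep within; the barriers themselves move at least twice as far: 6.4 kcal/mol in the median against 0.9 kcal/mol; the 1.8 kcal/mol comes from the spread of the gaps' moves and holds nothing of the error of either level.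

The gap of this pair moves by 1.0 kcal/mol, which lies within the 1.8 kcal/mol of eight in ten; the order of the two holds, with the methoxymethyl member the lower at B3LYP-D3(BJ)/def2-SVP as at ωB97M-V/def2-TZVP.

How often such an estimate holds was counted on some computed cases of the class; for further cases it may hold less often.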